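`COC(OC)[C:1]1([O:4][C:3](SC)=[S:7])CC[CH2:6]1>>COC(OC)[C:1]1=[CH:6]CC1.CS[C:3](=[O:4])[SH:7]`

`CS[C:3](=[S:7])[O:4][C:1]1(C2OCCO2)CC[CH2:6]1>>CS[C:3]([SH:7])=[O:4].C1COC([C:1]2=[CH:6]CC2)O1`

Read from left to right, both reactions drawn here are of one class: each is a Chugaev elimination.

Note to self: the reacting core is identical in both. Each starting molecule is a cyclobutane with a xanthate ester on C1: O4 links C1 to the thiocarbonyl carbon C3, which carries a methylsulfanyl group and the double-bonded sulfur S7. C6 is the ring neighbour of C1 and holds H6, the hydrogen that moves. In both the dimethoxymethyl member and the 1,3-dioxolan-2-yl member, H6-S7 forms, H6-C6 breaks and C1-O4 breaks. C6-C1 rises to a double bond, O4-C3 rises to a double bond, and C3-S7 drops to a single bond. At the transition state the reacting atoms form a ring of six atoms.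

The one change is the group on C1, so it sits directly on a reacting atom. In the dimethoxymethyl member it is an open carbon bearing two methoxy groups. In the 1,3-dioxolan-2-yl member the two oxygens on that carbon are tied by a two-carbon bridge into a five-membered ring. Each reaction gives a cyclobutene, double bond between C1 and C6, with the group still on C1. The second product is common to both: C3 with carbonyl oxygen O4, the methylsulfanyl group, and thiol sulfur S7 carrying the former H6.

All barriers here come from one level, B3LYP-D3(BJ)/def2-SVP, in the gas phase; the geometries come from B3LYP-D3(BJ)/def2-SVP for both kinds of energy, the harmonic frequencies from the same level; a gap is called only where it is larger than 1.0 kcal/mol; either member's barrier starts from the reactant at its lowest located minimum; for the free energies every molecule counts as an ideal gas at 1 atm and 298.15 K.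

The dimethoxymethyl member's barrier stands at 34.6 kcal/mol and the 1,3-dioxolan-2-yl member's at 33.2 kcal/mol in electronic energy; between the two lies a gap of 1.4 kcal/mol, the 1,3-dioxolan-2-yl member being the lower.

In free energy the calculation gives 29.7 kcal/mol for the dimethoxymethyl member and 29.4 kcal/mol for the 1,3-dioxolan-2-yl member; at 0.3 kcal/mol apart the two are too close to call.

From electronic energy to free energy the dimethoxymethyl member's barrier moves by -4.9 kcal/mol and the 1,3-dioxolan-2-yl member's by -3.8 kcal/mol; the gap between the two, counted as the 1,3-dioxolan-2-yl member's barrier less the dimethoxymethyl member's, changes from -1.4 kcal/mol to -0.3 kcal/mol, by 1.1 kcal/mol.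

With 117 pairs of 137 reactions of this class counted, a barrier's move has a median size of 5.1 kcal/mol, a gap's move one of 0.7 kcal/mol, and eight of ten gaps move by no more than 1.3 kcal/mol; where the gap is called in electronic energy, in 85 pairs, the order holds in free energy in 71, turns in none and is too close to call in 14; the count takes in this pair too.

If a further pair of this class is in question, the gap in free energy is usually found within 1.3 kcal/mol of the gap in electronic energy; against a gap's 0.7 kcal/mol, a barrier's own median move is 5.1 kcal/mol: twice as much or more; these numbers are on the change of the kind of energy alone, not on how true the harmonic treatment is.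

The gap of this pair moves by 1.1 kcal/mol, which lies within the 1.3 kcal/mol that covers eight cases of ten; the pair's order, called in electronic energy, comes too close to call in free energy.

How often such an estimate holds was counted on some computed cases of the class; for further cases it may hold less often.

Outside that comparison, on the same geometries, the more reliable ωB97M-V/def2-TZVP gives electronic barriers of 41.6 kcal/mol for the dimethoxymethyl member and 40.1 kcal/mol for the 1,3-dioxolan-2-yl member.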